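`[H]/N=[C:1](/C)[O:7][C:5](=C)[O:6]C`

I start with the ring. At the saddle point the reacting atoms C1, O7, C5 and O6 form a ring of four atoms. I read the rest off the structures.

The reactant is `[H]/N=[C:1](/C)[O:7][C:5](=C)[O:6]C`. C1 is the imine carbon. It carries a methyl group and is joined through O7 to C5. C5 carries a terminal methylene group and the methoxy oxygen O6. So O7 bridges C1 and C5, and O6 hangs on C5 with its methyl group.

The products are `[H]/N=[C:1](/C)[O:6]C` and `C=[C:5]=[O:7]`. I compare them with the reactant, bond by bond. C1-O6 forms. C1-O7 breaks. C5-O6 breaks. C5-O7 rises to a double bond. The methoxy group moves from C5 to C1, and what remains of C5, O7 and the methylene group leaves as a molecule of its own. One bond forms and two bonds break, all in the same step.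

Now I need energies, and a convention for them. Let me fix it: what follows is electronic energy at B3LYP-D3(BJ)/def2-SVP in the gas phase wherever nothing else is named, with each barrier counted from the minimum at the reactant end of the path. This is also the level of the geometries. The saddle point and the minima on both sides were optimised there, and every other level is a single point on those structures.

What is open? How does the barrier differ once the dispersion term is left out? What does another level on these same structures do to it? How high is the barrier at each level?

I take the shifts before the barriers. I begin with the dispersion term: at B3LYP-D3(BJ)/def2-SVP, in electronic energy, the D3(BJ) dispersion term lowers the barrier, counted from the minimum at the reactant end of the path, by 1.4 kcal/mol. I note that and go on to the next level. There the calculation finds that, set against B3LYP-D3(BJ)/def2-SVP, M06-2X/def2-TZVP//B3LYP-D3(BJ)/def2-SVP raises the barrier, counted from the minimum at the reactant end of the path, by 3.8 kcal/mol, both in electronic energy in the gas phase.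

Now the barriers themselves, level after level: with the saddle point and the minima on both sides kept as optimised at B3LYP-D3(BJ)/def2-SVP, the barrier in electronic energy above the minimum at the reactant end of the path in the gas phase comes to 49.5 kcal/mol at B3LYP-D3(BJ)/def2-SVP, 51.0 kcal/mol at B3LYP/def2-SVP, 53.4 kcal/mol at M06-2X/def2-TZVP and 50.5 kcal/mol at ωB97M-V/def2-TZVP.

The reaction energy is the remaining question, and I go through it in the same order of levels. At the geometry's own level the step has an 8.1 kcal/mol reaction energy in electronic energy between the minima at the two ends of the path at B3LYP-D3(BJ)/def2-SVP in the gas phase. Leaving out the dispersion term gives a 7.7 kcal/mol reaction energy in electronic energy between the minima at the two ends of the path at B3LYP/def2-SVP//B3LYP-D3(BJ)/def2-SVP in the gas phase. Next I find an 8.5 kcal/mol reaction energy in electronic energy between the minima at the two ends of the path at M06-2X/def2-TZVP//B3LYP-D3(BJ)/def2-SVP in the gas phase. The series closes with a 6.9 kcal/mol reaction energy in electronic energy between the minima at the two ends of the path at ωB97M-V/def2-TZVP//B3LYP-D3(BJ)/def2-SVP in the gas phase.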